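`COC(=O)C[C:5](=[CH2:3])[CH-:8][N+:2]#[C:9]C`

What has to be made and broken at C9-C3, C5-C3, C8-C5 and C9-N2 in `COC(=O)C[C:5](=[CH2:3])[CH-:8][N+:2]#[C:9]C>>COC(=O)C[C:5]1=[CH:8][N:2]=[C:9](C)[CH2:3]1`?

As drawn, from left to right, this step is a 1,5-electrocyclisation of a C-vinyl nitrile ylide.

Which atoms meet? C9, the carbon that bears the methyl group, and C3, the terminal methylene carbon with its two hydrogens, share no bond on the reactant side. C9-C3 forms and is the one new bond. The drawing marks no bond as broken.

What is the reactant? It is an open chain with two formal charges: a negative one on C8, which bears one hydrogen, and a positive one on N2, which stands between C8 and C9. C5 links C8 to C3 and carries a methylene group that leads to the methyl ester group.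

What is the product? It is a neutral ring of five atoms, C5, C8, N2, C9 and C3, with nitrogen as its one atom other than carbon.

What becomes of the multiple bonds? C5-C3, double in the reactant, drops to a single bond, and C8-C5 rises to a double bond. C9-N2, drawn triple in the reactant, is drawn double in the product.

One set of geometries, optimised at B3LYP-D3(BJ)/def2-SVP, serves both levels; by reaction energy is meant the difference between the reactant and the product, each at its lowest located minimum; electronic energies in the gas phase are used throughout.

For this step the calculation gives a reaction energy of -41.2 kcal/mol at B3LYP-D3(BJ)/def2-SVP and of -40.4 kcal/mol at B3LYP-D3(BJ)/def2-TZVP, a shift of +0.8 kcal/mol.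

For this class (99 counted steps), the median shift is +1.2 kcal/mol and eight of ten fall between +0.6 kcal/mol and +1.9 kcal/mol; this step, one of those counted, lies inside that span.

For a further step of this class, the class's rule gives its reaction energy at B3LYP-D3(BJ)/def2-TZVP as the one at B3LYP-D3(BJ)/def2-SVP plus 1.2 kcal/mol, usually to within 0.7 kcal/mol, as far as that span reaches from the median; it is the shift's spread that the margin measures: how near either level comes to the true value is another matter.

This step by the rule: -41.2 kcal/mol plus 1.2 kcal/mol comes to -40.0 kcal/mol, against -40.4 kcal/mol at B3LYP-D3(BJ)/def2-TZVP, 0.4 kcal/mol away, inside the margin.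

How often such an estimate holds was counted on some computed cases of the class; for further cases it may hold less often.

This step's reaction energy is better taken from ωB97M-V/def2-TZVP, which on the same geometries gives -50.2 kcal/mol.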